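`C[c:5]1c(=O)o[cH:2][cH:8][cH:3]1.FC(F)(F)[C:6]#[CH:9]>>C[C@@:5]12C(=O)O[C@@H:2]([CH:8]=[CH:3]1)[CH:9]=[C:6]2C(F)(F)F`

`O=c1o[cH:2][cH:8][cH:3][c:5]1C(F)(F)F.FC(F)(F)[C:6]#[CH:9]>>O=C1O[C@@H:2]2[CH:8]=[CH:3][C@@:5]1(C(F)(F)F)[C:6](C(F)(F)F)=[CH:9]2`

Read from left to right, both reactions drawn here are of one class: each is a Diels-Alder reaction of a 2-pyrone with an alkyne.

Both reactions share one alkyne and one ring skeleton. The alkyne is a propyne whose C6 carries a trifluoromethyl group and whose terminal C9 carries hydrogen. The other partner in each reaction is a pyrone, a six-membered unsaturated lactone ring in which the ring oxygen joins the carbonyl carbon to C2. The four carbons C5, C3, C8 and C2 make up the diene, and the carbonyl carbon links C5 back to the ring oxygen. Two bonds form, C5-C6 and C2-C9, so the alkyne spans the two ends of the diene. No bond breaks as drawn. Within the diene, C5-C3 and C8-C2 each drop to a single bond and C3-C8 rises to a double bond, while C6-C9, a triple bond in the alkyne, is a double bond in the product. The one group that differs stands on C5, an atom that gains a bond: the methyl member has a methyl group there, the trifluoromethyl member a trifluoromethyl group. The other ring neighbour of C5 is the carbonyl carbon. Each product is a bridged bicycle with bridgeheads C5 and C2, joined by three two-atom bridges: the lactone unit, C3-C8 and C6-C9.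

Which barrier is the lower is said only for gaps over 1.0 kcal/mol; either member's barrier starts from the separated molecules; every barrier below is an electronic energy in the gas phase; both levels use one set of geometries, optimised at B3LYP-D3(BJ)/def2-SVP. At B3LYP-D3(BJ)/def2-SVP, the methyl member has a barrier of 15.8 kcal/mol and the trifluoromethyl member one of 19.2 kcal/mol; between the two lies a gap of 3.4 kcal/mol, the methyl member being the lower. At B3LYP-D3(BJ)/def2-TZVP one finds a barrier of 20.3 kcal/mol for the methyl member and of 24.4 kcal/mol for the trifluoromethyl member; the gap is 4.1 kcal/mol, and the lower barrier is the methyl member's. With the change of level the methyl member's barrier moves by +4.5 kcal/mol and the trifluoromethyl member's by +5.2 kcal/mol; the gap between the two, counted as the trifluoromethyl member's barrier less the methyl member's, changes from +3.4 kcal/mol to +4.1 kcal/mol, by 0.7 kcal/mol. Taking the counted pairs of the class together, 533 pairs of 315 reactions, by size, the median move is 3.7 kcal/mol for a barrier and 0.5 kcal/mol for a gap, and eight gaps of ten move by 1.0 kcal/mol or less; counted over the 344 pairs whose gap is called at B3LYP-D3(BJ)/def2-SVP: the same order at B3LYP-D3(BJ)/def2-TZVP in 296, the other order in none, too close to call in 48; the count takes in this pair too. When a further pair of the class is taken up, the gap at B3LYP-D3(BJ)/def2-SVP stands for the gap at B3LYP-D3(BJ)/def2-TZVP, give or take 1.0 kcal/mol in eight cases of ten; against a gap's 0.5 kcal/mol, a barrier's own median move is 3.7 kcal/mol: twice as much or more; the 1.0 kcal/mol comes from the spread of the gaps' moves and says nothing of the error of either level. Here the gap moves by 0.7 kcal/mol, which is within the allowance of 1.0 kcal/mol; the methyl member has the lower barrier at B3LYP-D3(BJ)/def2-SVP and at B3LYP-D3(BJ)/def2-TZVP alike: the order holds.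

How often such an estimate holds was counted on some computed cases of the class; for further cases it may hold less often.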